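`CC(=O)N(C)[C:8]1=[C:1](C)[CH2:2][S:4](=O)(=O)[CH2:7]1>>CC(=O)N(C)[C:8]([C:1](C)=[CH2:2])=[CH2:7].O=[S:4]=O`

`CO[C:8]1=[C:1](C)[CH2:2][S:4](=O)(=O)[CH2:7]1>>CO[C:8]([C:1](C)=[CH2:2])=[CH2:7].O=[S:4]=O`

As drawn, from left to right, either reaction is a cheletropic loss of sulfur dioxide from a 3-sulfolene to a diene.

The ring stays the same in the acetyl(methyl)amino member and the methoxy member: five atoms, four of them carbon and one sulfur. Going round it, S4 is bonded to the methylene carbons C2 and C7 and carries two oxygens. C2 is joined to C1, which bears a methyl group, C1 is double-bonded to C8, and C8 closes the ring to C7. In both reactions the bonds C2-S4 and C7-S4 break, and no new bond forms between atoms that were apart. C2-C1 rises to a double bond, C8-C7 rises to a double bond, and C1-C8 drops to a single bond. The products are sulfur dioxide and an open-chain diene with methylene ends at C2 and C7. The one group that is changed stands on C8: the acetyl(methyl)amino member has a nitrogen there bearing a methyl and an acetyl group, and the methoxy member has an oxygen there bearing a methyl group. C8 keeps both its ring neighbours and sits next to C7, an atom that loses its bond to S4.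

The energies at both levels rest on the geometries optimised at B3LYP-D3(BJ)/def2-SVP; all barriers here are electronic energies in the gas phase; the two barriers have the same kind of zero: the reactant at its lowest located minimum; at 1.0 kcal/mol or less a gap counts as too close to call. For the acetyl(methyl)amino member the barrier at B3LYP-D3(BJ)/def2-SVP is 22.8 kcal/mol, for the methoxy member it is 17.9 kcal/mol; between the two lies a gap of 4.9 kcal/mol, the methoxy member being the lower. At ωB97M-V/def2-TZVP, the acetyl(methyl)amino member has a barrier of 36.6 kcal/mol and the methoxy member one of 31.4 kcal/mol; between the two lies a gap of 5.2 kcal/mol, the methoxy member being the lower. With the change of level the acetyl(methyl)amino member's barrier moves by +13.8 kcal/mol and the methoxy member's by +13.5 kcal/mol; the methoxy member's barrier less the acetyl(methyl)amino member's makes a gap of -4.9 kcal/mol before the change and of -5.2 kcal/mol after, a move of 0.3 kcal/mol. Across 397 counted pairs of 293 reactions in this class, a gap moves by 0.6 kcal/mol in the median where a barrier moves by 13.9 kcal/mol (sizes alone), and by 1.1 kcal/mol or less in eight pairs of ten; among the 225 pairs with a called gap at B3LYP-D3(BJ)/def2-SVP the order is the same at ωB97M-V/def2-TZVP for 188, the other way round for none and too close to call for 37; this pair is among those counted. Where a further pair of the class comes in, the gap at ωB97M-V/def2-TZVP is estimated as the gap at B3LYP-D3(BJ)/def2-SVP, plus or minus 1.1 kcal/mol in eight cases of ten; against a gap's 0.6 kcal/mol, a barrier's own median move is 13.9 kcal/mol: twice as much or more; how true either level is lies outside these numbers. Here the gap moves by 0.3 kcal/mol, which is within the allowance of 1.1 kcal/mol; the pair's order holds: the methoxy member has the lower barrier at B3LYP-D3(BJ)/def2-SVP and at ωB97M-V/def2-TZVP.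

How often such an estimate holds was counted on some computed cases of the class; for further cases it may hold less often.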